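`Clc1cccc([C:7](=[CH2:6])[N-:1][N+:3]#[C:4]c2ccccc2)c1`

Notes to self, bonds by label: C4-C6 has to be made and no link between two atoms has to be broken, in `Clc1cccc([C:7](=[CH2:6])[N-:1][N+:3]#[C:4]c2ccccc2)c1>>Clc1cccc([C:7]2=[N:1][N:3]=[C:4](c3ccccc3)[CH2:6]2)c1`. The step drawn here, read from left to right, is a 1,5-electrocyclisation of an N-vinyl nitrile imine.

The left side is one open-chain molecule. Its backbone runs from a terminal methylene, C6, through C7 to N1, then N3, then C4. C6 carries two hydrogens and is drawn double to C7. C7 also bears an aryl ring, a phenyl with a chlorine meta to the point of attachment. N1 has a formal minus charge and a single bond to C7. N3 has the formal plus charge and a triple bond to C4, and C4 bears an unsubstituted phenyl group. The two charges sit on neighbouring atoms, and the molecule as a whole is neutral.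

The right side has no formal charges anywhere, and it is a five-membered ring of three carbons and two adjacent nitrogens. The atoms are the same on both sides, so the two molecules are isomers. The new bond is C4-C6, a single bond joining the two ends of the chain. C7-C6 drops to a single bond. N1-C7 rises to a double bond. C4-N3 is drawn triple on the left and double on the right. In the product C6 is the one ring atom with hydrogens on it, a methylene between C4 and C7.

Electronic energies in the gas phase are used throughout; reaction energies are differences between the reactant and the product, each at its lowest located minimum; one set of geometries, optimised at B3LYP-D3(BJ)/def2-SVP, serves both levels. This step's reaction energy is -46.3 kcal/mol at M06-2X/def2-TZVP and -52.4 kcal/mol at ωB97M-V/def2-TZVP, a shift of -6.1 kcal/mol. Among the 133 steps counted for this class, shifts run from -6.5 kcal/mol to -5.1 kcal/mol in eight cases of ten, with a median of -5.8 kcal/mol; among those counted, this step lies inside that span. For a further step of this class, the reaction energy at ωB97M-V/def2-TZVP is estimated as the one at M06-2X/def2-TZVP less 5.8 kcal/mol; 0.7 kcal/mol is the margin, as far as that span reaches from the median; that margin is on the change of level alone. This step by the rule: -46.3 kcal/mol less 5.8 kcal/mol comes to -52.1 kcal/mol, against -52.4 kcal/mol at ωB97M-V/def2-TZVP; the two values lie 0.3 kcal/mol apart, inside the margin.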